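`C[C:4](=[O:7])/[CH:1]=[C:5](/c1ccccc1F)[CH3:8]`

Start with what sits where on the enone. C4 carries the carbonyl oxygen O7 and a methyl group. C1 holds one hydrogen and links C4 to C5. C5 carries the fluorinated phenyl ring and the methyl carbon C8, with H8 among its hydrogens. The step as drawn is `C[C:4](=[O:7])/[CH:1]=[C:5](/c1ccccc1F)[CH3:8]>>C/[C:4]([OH:7])=[CH:1]/[C:5](c1ccccc1F)=[CH2:8]`.

As drawn, from left to right, this step is a [1,5] sigmatropic shift of hydrogen from a methyl group, cis to the carbonyl group, to the oxygen of an enone or enal, giving a dienol.

Read from the drawing, H8 leaves C8 and lands on O7: the H8-C8 bond breaks and the H8-O7 bond forms. C4-O7 drops to a single bond, C1-C4 rises to a double bond, C5-C1 drops to a single bond and C8-C5 rises to a double bond.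

From these structures alone, what should the step cost? The forecaster reasoned that the methyl H8-C8 bond was strong and that the forming H8-O7 bond would repay it only in part at the saddle point. It expected the atoms from C8 to O7 to have to twist toward a nearly planar arrangement as well. The forecaster also reasoned that trading a carbonyl group for an enol would be uphill by its nature. It expected longer conjugation in the product to narrow that gap (a mistaken premise, as the dienol has no more π bonds than the enone and its aryl ring is cross-conjugated with the diene) and thought the enol would stay less stable than the ketone.

Now for the energies: the level is ωB97M-V/def2-TZVP//B3LYP-D3(BJ)/def2-SVP in the gas phase, the energies are given in electronic energy and a barrier is counted from the reactant at its lowest located minimum, unless something else is named. The calculation arrives at a barrier that comes to 30.0 kcal/mol in electronic energy above the reactant at its lowest located minimum at ωB97M-V/def2-TZVP//B3LYP-D3(BJ)/def2-SVP in the gas phase. The blind forecast of 39.0 kcal/mol for the barrier in electronic energy above the reactant at its lowest located minimum at ωB97M-V/def2-TZVP//B3LYP-D3(BJ)/def2-SVP in the gas phase turned out 9.0 kcal/mol too high.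

That is one way of quoting this saddle point, and a chemist planning a reaction should know the others. Moving on to the next kind of energy, one meets a barrier that comes to 27.5 kcal/mol in electronic energy with zero-point energy above the reactant at its lowest located minimum at ωB97M-V/def2-TZVP//B3LYP-D3(BJ)/def2-SVP in the gas phase. Then comes a barrier that comes to 26.8 kcal/mol in enthalpy above the reactant at its lowest located minimum at ωB97M-V/def2-TZVP//B3LYP-D3(BJ)/def2-SVP in the gas phase. The next entry is a barrier that comes to 28.8 kcal/mol in free energy (harmonic, 1 atm) above the reactant at its lowest located minimum at ωB97M-V/def2-TZVP//B3LYP-D3(BJ)/def2-SVP in the gas phase. Handling the soft vibrations differently leaves a barrier that comes to 28.4 kcal/mol in free energy (low modes after Grimme, 1 atm) above the reactant at its lowest located minimum at ωB97M-V/def2-TZVP//B3LYP-D3(BJ)/def2-SVP in the gas phase.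

The standard state of a free energy for a dissolved species is the fixed concentration at which that species is taken to sit. That reference gives a barrier that comes to 28.8 kcal/mol in free energy (harmonic, 1 M) above the reactant at its lowest located minimum at ωB97M-V/def2-TZVP//B3LYP-D3(BJ)/def2-SVP in the gas phase. The other treatment of the soft vibrations gives a barrier that comes to 28.4 kcal/mol in free energy (low modes after Grimme, 1 M) above the reactant at its lowest located minimum at ωB97M-V/def2-TZVP//B3LYP-D3(BJ)/def2-SVP in the gas phase.

The structures can also stay put while the method changes. Keeping the structures of the saddle point and of the minima on both sides as B3LYP-D3(BJ)/def2-SVP gave them, the barrier in electronic energy above the reactant at its lowest located minimum in the gas phase is 26.7 kcal/mol at B3LYP-D3(BJ)/def2-SVP, 32.1 kcal/mol at M06-2X/6-31G(d), 25.0 kcal/mol at PBE0-D3(BJ)/def2-SVP, 30.5 kcal/mol at ωB97X-D/6-311+G(d,p) and 30.0 kcal/mol at ωB97M-V/def2-TZVP. Taken one at a time, going from B3LYP-D3(BJ)/def2-SVP to M06-2X/6-31G(d)//B3LYP-D3(BJ)/def2-SVP, in electronic energy in the gas phase, raises the barrier, counted from the reactant at its lowest located minimum, by 5.4 kcal/mol. Likewise, going from B3LYP-D3(BJ)/def2-SVP to ωB97X-D/6-311+G(d,p)//B3LYP-D3(BJ)/def2-SVP, in electronic energy in the gas phase, raises the barrier, counted from the reactant at its lowest located minimum, by 3.8 kcal/mol. For the third comparison, going from B3LYP-D3(BJ)/def2-SVP to PBE0-D3(BJ)/def2-SVP//B3LYP-D3(BJ)/def2-SVP, in electronic energy in the gas phase, lowers the barrier, counted from the reactant at its lowest located minimum, by 1.7 kcal/mol.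

That leaves the dienol at the far end of the step. The step carries a reaction energy that comes to 9.2 kcal/mol in electronic energy between the minima at the two ends of the path at ωB97M-V/def2-TZVP//B3LYP-D3(BJ)/def2-SVP in the gas phase. The geometry method shows a reaction energy that comes to 10.9 kcal/mol in electronic energy between the minima at the two ends of the path at B3LYP-D3(BJ)/def2-SVP in the gas phase. A further count shows a reaction energy that comes to 10.1 kcal/mol in electronic energy between the reactant and the product, each at its lowest located minimum at ωB97M-V/def2-TZVP//B3LYP-D3(BJ)/def2-SVP in the gas phase. The blind forecast of 9.0 kcal/mol for the reaction energy in electronic energy between the reactant and the product, each at its lowest located minimum at ωB97M-V/def2-TZVP//B3LYP-D3(BJ)/def2-SVP in the gas phase turned out 1.1 kcal/mol too low, which counts as a hit.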